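In `C[C:9]([O:1][C:4](C)(C)[CH2:2]O)=[CH2:8]`, C9 carries a methyl group and O1 and stands in a double bond to the methylene end C8, while O1 leads on to C4, which bears two methyl groups and the hydroxymethyl carbon C2. The reactant carries no formal charge. The product as drawn is `C/[C:9](=[O+:1]/[C-:4](C)C)[CH2:8][CH2:2]O`. There C9 keeps its methyl group, C8 and C2 form a chain that ends in the hydroxyl group, and C4 keeps its two methyl groups. O1 carries a formal positive charge and C4 a formal negative charge. The hydroxymethyl carbon has left C4 and now sits on C8. So C2-C8 forms, C4-C2 breaks, C9-O1 rises to a double bond and C9-C8 drops to a single bond, in the same step.

The saddle point of this step and the minima on both sides of it were optimised at B3LYP-D3(BJ)/def2-SVP. Three further levels enter as single points on those same structures: B3LYP/def2-SVP, M06-2X/def2-TZVP and ωB97M-V/def2-TZVP. The first of these shares its basis set with the level of the optimisation; the other two share a second basis set with each other. What does each of the three do to the barrier of this one saddle point? How high is that barrier at each level? And what energy separates the two ends of the path?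

What follows is electronic energy at B3LYP-D3(BJ)/def2-SVP in the gas phase wherever nothing else is named, with each barrier counted from the minimum at the reactant end of the path. Take the level with the shared basis set to begin with: set against B3LYP-D3(BJ)/def2-SVP, B3LYP/def2-SVP//B3LYP-D3(BJ)/def2-SVP raises the barrier, counted from the minimum at the reactant end of the path, by 1.3 kcal/mol, both in electronic energy in the gas phase. Next in the sequence comes a level on the second basis set: set against B3LYP-D3(BJ)/def2-SVP, M06-2X/def2-TZVP//B3LYP-D3(BJ)/def2-SVP raises the barrier, counted from the minimum at the reactant end of the path, by 7.8 kcal/mol, both in electronic energy in the gas phase. The remaining level completes the set of shifts: set against B3LYP-D3(BJ)/def2-SVP, ωB97M-V/def2-TZVP//B3LYP-D3(BJ)/def2-SVP raises the barrier, counted from the minimum at the reactant end of the path, by 8.5 kcal/mol, both in electronic energy in the gas phase. Those are differences, and the barriers themselves come next, in the same sequence of levels. With the saddle point and the minima on both sides kept as optimised at B3LYP-D3(BJ)/def2-SVP, the barrier in electronic energy above the minimum at the reactant end of the path in the gas phase comes to 79.7 kcal/mol at B3LYP-D3(BJ)/def2-SVP, 81.0 kcal/mol at B3LYP/def2-SVP, 87.5 kcal/mol at M06-2X/def2-TZVP and 88.3 kcal/mol at ωB97M-V/def2-TZVP.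

The two ends of the path remain, reactant and product as drawn above. The level of the optimisation gives a reaction energy in electronic energy between the minima at the two ends of the path at B3LYP-D3(BJ)/def2-SVP in the gas phase that comes to 46.9 kcal/mol. Beside it stands a reaction energy in electronic energy between the minima at the two ends of the path at B3LYP/def2-SVP//B3LYP-D3(BJ)/def2-SVP in the gas phase that comes to 45.8 kcal/mol. The third level in the sequence gives a reaction energy in electronic energy between the minima at the two ends of the path at M06-2X/def2-TZVP//B3LYP-D3(BJ)/def2-SVP in the gas phase that comes to 56.1 kcal/mol. The sequence closes with a reaction energy in electronic energy between the minima at the two ends of the path at ωB97M-V/def2-TZVP//B3LYP-D3(BJ)/def2-SVP in the gas phase that comes to 58.1 kcal/mol.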